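Read the drawing for what sits at the reacting atoms: `Br[C:6]#[N+:4][O-:5].COC(=O)[C:7](OC(C)=O)=[CH2:9]>>COC(=O)[C@@:7]1(OC(C)=O)[C:6](Br)=[N:4][O:5][CH2:9]1`. As drawn, from left to right, this step is a 1,3-dipolar cycloaddition of a nitrile oxide to an alkene.

The nitrile oxide `[O-:5][N+:4]#[C:6]Br` carries one substituent, a bromine on C6. C6 is joined by a triple bond to N4, which holds a formal positive charge, and N4 is joined to O5, which holds a formal negative charge. The three-atom unit therefore has a carbon at one end and an oxygen at the other. The alkene `[CH2:9]=[C:7](OC(C)=O)C(=O)OC` has two quite different ends. C9 is a plain methylene end, with two hydrogens and no other group. C7 has no hydrogen and carries two groups: a methyl ester, attached through its carbonyl carbon, and an acetoxy group, attached through its oxygen.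

Two bonds form. C6-C7 joins the carbon end of the nitrile oxide to the substituted alkene carbon, and O5-C9 joins its oxygen end to the methylene end. C7-C9 drops to a single bond. C6-N4, drawn triple in the nitrile oxide, is drawn double in the product. At the saddle point the reacting atoms form a ring of five atoms.

The product `COC(=O)[C@:7]1(OC(C)=O)[CH2:9][O:5][N:4]=[C:6]1Br` has a new ring of five atoms and no formal charges. In it, C6 bears the bromine and C7 is a stereocentre, drawn with one configuration, bearing the ester and the acetoxy group.

Gas phase, electronic energies, barriers from the separated molecules; the geometries come from B3LYP-D3(BJ)/def2-SVP. From B3LYP-D3(BJ)/def2-SVP to ωB97M-V/def2-TZVP this step's barrier goes from 6.2 kcal/mol to 10.8 kcal/mol: by +4.6 kcal/mol. The class's own record, 1,455 steps computed alike: a median move of +4.9 kcal/mol, eight of ten from +3.8 kcal/mol to +5.7 kcal/mol: this step lies inside that span. The barrier at B3LYP-D3(BJ)/def2-SVP with the class's median added came within 1.1 kcal/mol of the barrier at ωB97M-V/def2-TZVP in eight of ten or more of these steps: allow for as much on a next step of the class. For this step too the sum came within the allowance: 11.1 kcal/mol, 0.3 kcal/mol from its barrier at ωB97M-V/def2-TZVP; with nothing added the two barriers lie 4.6 kcal/mol apart; this step is itself among the 1,455 steps counted.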